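How high is the barrier when the cyclohexyl radical adds to the substrate in `COc1ccc([C:5](c2nc(C)nc3ccccc23)=[CH2:8])cc1O.C1CC[CH:1]CC1>>COc1ccc([C:5](c2nc(C)nc3ccccc23)[CH2:8][CH:1]2CCCCC2)cc1O`, and how long is the forming bond at the saddle point?

C5 carries two rings: a phenyl ring with a methoxy and a hydroxy group, and a quinazoline ring with a methyl group. C8 is a methylene carbon, doubly bonded to C5 and bearing two hydrogens. C1 is the radical carbon of the cyclohexyl radical, with one hydrogen and two ring carbons. The bond C8-C1 forms, and C8-C5 falls to a single bond.

The change drawn is an attack of a carbon radical on the unsubstituted end of a vinyl arene.

The forecaster expected a strongly exothermic step because a carbon-carbon sigma bond would replace a pi bond and the new radical at C5 would be tertiary and doubly benzylic. The forecaster reasoned that the cyclohexyl radical would be nucleophilic and that the quinazoline ring would polarise the alkene favourably. It concluded that the transition state should be early, with a long forming bond. The forecaster thought that the improved acceptor would lower the barrier. The forecaster also reasoned that the two partners would bind each other by dispersion in the gas phase, and it judged that losing this binding would offset part of that gain.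

The calculated structure shows C8-C1 at 2.40 Å in the transition structure. On the forming bond, the guess of 2.35 Å for C8-C1 is 0.05 Å shorter than the calculated value. The alkene bond appears with C8-C5 of length 1.33 Å at the reactant end of the path, a C8-C5 distance of 1.35 Å at the saddle and a C8-C5 distance of 1.50 Å at the path's product end.

Now the energies. OrbMol v2 (a neural network potential) supplied both geometries and energies. Gas-phase electronic energy is meant, measured from the partners' complex. The computation yields a barrier of 2.4 kcal/mol. The blind guess of 6.0 kcal/mol for the barrier lies 3.6 kcal/mol over the calculated value. The step closes with a -33.4 kcal/mol reaction energy between the two end minima. The barrier is counted from one conformer and arrangement of the partners, and a lower one may exist. The potential stands in for ωB97M-V/def2-TZVPD.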